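`COC(=O)[C:2]1=[C:3](C(=O)OC)[N:10](C)[C:4](=[O:9])[C:8]1=[O:1]`

A: N10 carries a methyl group, C2 and C3 each carry an ester group, and C4 and C8 are neighbouring carbonyl carbons, with O9 on C4 and O1 on C8. All of this sits in one ring of five atoms.

B: What change is drawn?

A: The step as drawn is `COC(=O)[C:2]1=[C:3](C(=O)OC)[N:10](C)[C:4](=[O:9])[C:8]1=[O:1]>>COC(=O)[C:2](/[C:3](C(=O)OC)=[N:10]/C)=[C:8]=[O:1].[C-:4]#[O+:9]`. As drawn, from left to right, this step is a loss of carbon monoxide from a pyrrole-2,3-dione to an imidoylketene.

B: Which bonds go?

A: N10-C4 and C4-C8 break, and C4 leaves with O9. As drawn, N10-C3 rises to a double bond, C2-C3 drops to a single bond, C8-C2 rises to a double bond and C4-O9 rises to a triple bond.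

B: What would one expect from the structures alone?

A: The forecaster reasoned that C4-C8 would be the weak link because two neighbouring carbonyl carbons should repel one another. The forecaster judged that N10-C4 would hold on longer as an amide bond. The forecaster pictured C4 staying on the nitrogen until the carbon monoxide fragment swung away. It concluded that C4-C8 would change before N10-C4 and that the path would run in two stages. The forecaster reasoned that a conjugated ketene and imine plus a very stable diatomic would leave the reaction close to thermoneutral, and it inferred a central transition state. Breaking a bond between two carbonyl carbons should be demanding, and the forecaster guessed a figure for the barrier from that.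

B: Then the path. How do we count?

A: Barriers are counted from the minimum at the reactant end of the path; unless something else is named they are given in electronic energy, in the gas phase, at B3LYP-D3(BJ)/def2-SVP. For the bonds, charges are IAO charges and bond orders are Wiberg bond orders in the IAO basis.

B: Where do N10-C4 and C4-C8 stand on the climb?

A: 26% into the stretch of the path in which the bonds change, the electronic energy at B3LYP-D3(BJ)/def2-SVP in the gas phase stands at 31.9 kcal/mol above the minimum at the reactant end of the path; N10-C4 is 1.73 Å long (bond order 0.68), C4-C8 is 1.94 Å long (0.59).

B: Do the two breaking bonds change together or one after the other?

A: N10-C4 reaches half of its change at 34% of the stretch of the path in which the bonds change, and C4-C8 reaches half of its change at 38% of that stretch. Concerning the sequence, the blind forecast that C4-C8 would change before N10-C4 along the path stays open: the calculation does not settle it. The forecast that the path would run in two stages does not hold: the path runs in one stage.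

B: Where does the transition state lie?

A: The transition state lies at 53% of the stretch of the path in which the bonds change. As for its position, the blind forecast that the transition state would be central does not hold: judged by how far the bond changes have come, the transition state is late.

B: And the barrier, at both levels?

A: The calculation gives a barrier of 42.5 kcal/mol in electronic energy above the minimum at the reactant end of the path at B3LYP-D3(BJ)/def2-SVP in the gas phase. Beside it stands a barrier of 39.8 kcal/mol in electronic energy above the minimum at the reactant end of the path at ωB97M-V/def2-TZVP//B3LYP-D3(BJ)/def2-SVP in the gas phase. The blind forecast of 38.0 kcal/mol for the barrier in electronic energy above the minimum at the reactant end of the path at B3LYP-D3(BJ)/def2-SVP in the gas phase lies 4.5 kcal/mol under the calculated value.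

B: How long are N10-C4 and C4-C8 at the transition state?

A: 53% into the stretch of the path in which the bonds change, the electronic energy at B3LYP-D3(BJ)/def2-SVP in the gas phase stands at 42.5 kcal/mol above the minimum at the reactant end of the path; N10-C4 is 2.11 Å long (bond order 0.29), C4-C8 is 2.28 Å long (0.24). The point at 53% of that stretch is not the path's end: its energy stands 9.3 kcal/mol above the minimum at the product end of the path. The calculation arrives at a reaction energy in electronic energy between the minima at the two ends of the path at B3LYP-D3(BJ)/def2-SVP in the gas phase that comes to 33.2 kcal/mol. At this level, the reaction lies further uphill than the forecaster's guess of close to thermoneutral. B3LYP-D3(BJ)/def2-SVP puts this step's reaction energy too high: on the same geometries ωB97M-V/def2-TZVP gives +23.9 kcal/mol.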